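Let us start with what the forecaster can see, and what it cannot. On the board is the reactant `N[C:9]1=[C:6]([OH:7])[CH2:8]N=N1` and the product `[H]/[O+:7]=[C-:6]\[C:9]1(N)N=N[CH2:8]1`. It also has the list of bonds that change, the method and the medium. It has no energy, no length and no geometry from the calculation.

We read the drawing together. The reactant is a ring of five atoms. C9 carries the amino group, C6 carries the hydroxyl group, and C8 is the methylene carbon between C6 and a ring nitrogen. In this step C8-C6 breaks. C8-C9 forms. So the methylene carbon walks from one end of the double bond to the other, and the reacting atoms C6, C8 and C9 make a ring of three atoms at the transition state. What remains is a ring of four atoms holding C9, C8 and the two nitrogens. C6 now stands outside the ring and keeps only O7 and C9 as neighbours.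

Now the reasoning toward the guesses. The forecaster judged that everything about the product is unfavourable. It reasoned that a small ring with a nitrogen-nitrogen double bond, lost conjugation and a divalent carbon would place the product high above the reactant. The forecaster thought that the amino group could steady positive character building on C9, and it thought that the hydroxyl group would help the emerging carbene by lending a lone pair. In the forecaster's view these helps would soften the cost and would leave it very large. The forecaster concluded that the transition state should look like the product, with the new bond expected to be fairly short and the old one expected to be well stretched. It expected the migrating carbon to bridge its two partners in a three-centre arrangement. The barrier should then lie above the energy cost of the step itself.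

We turn to the calculation, geometry before energy. At the start the calculation gives C8-C6 at 1.49 Å at the reactant end of the path. At the saddle point it finds 1.83 Å for C8-C9 and 2.18 Å for C8-C6 at the transition state, and the new bond ends as C8-C9 at 1.55 Å at the product end of the path. The saddle point carries a single imaginary frequency of 492i cm-1. For the electrons we need a convention: the charges are IAO charges and the bond orders are of Wiberg's kind, in the IAO basis, at B3LYP-D3(BJ)/def2-SVP. On that footing the calculation gives C8-C9 with a bond order of 0.59 at the transition state and C8-C6 with a bond order of 0.23. As a summary of both bonds, the two forming and breaking bonds have made 70% of their change in bond order on average. The carbon that leaves the ring goes from 0.20 e on C6 at the reactant end of the path to -0.04 e on C6 at the transition state.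

How high is the climb? A word on conventions: the level is ωB97M-V/def2-TZVP//B3LYP-D3(BJ)/def2-SVP in the gas phase and the energies are given in electronic energy, unless something else is named; a barrier is counted from the minimum at the reactant end of the path. The calculation gives a reaction energy of 69.7 kcal/mol in electronic energy between the minima at the two ends of the path at ωB97M-V/def2-TZVP//B3LYP-D3(BJ)/def2-SVP in the gas phase. For the climb itself it gives a barrier of 84.0 kcal/mol in electronic energy above the minimum at the reactant end of the path at ωB97M-V/def2-TZVP//B3LYP-D3(BJ)/def2-SVP in the gas phase.

Now we go down the board, guess by guess. On the place of the saddle point along the path, the blind forecast that the transition state would be late holds: the saddle point is late. For the bond being made, the blind forecast of 1.85 Å for C8-C9 at the transition state came out 0.02 Å too long, which counts as a hit. For the bond being given up, the forecast of 2.15 Å for C8-C6 came out 0.03 Å too short, which counts as a hit. And on the energy, the blind forecast of 68.0 kcal/mol for the barrier in electronic energy above the minimum at the reactant end of the path at ωB97M-V/def2-TZVP//B3LYP-D3(BJ)/def2-SVP in the gas phase came out 16.0 kcal/mol too low.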